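Two partners meet in this case. The chain of `CC(=O)O/[CH:2]=[CH:8]/[CH:5]=[CH2:4]` carries an acetoxy group on C2, at one end of the sequence C2, C8, C5, C4, and its other end, C4, is a methylene. In `C[C:1](c1ccco1)=[S:7]`, C1 is double-bonded to S7 and bears a methyl group and a furan ring. The step as drawn is `CC(=O)O/[CH:2]=[CH:8]/[CH:5]=[CH2:4].C[C:1](c1ccco1)=[S:7]>>CC(=O)O[C@@H:2]1[CH:8]=[CH:5][CH2:4][S:7][C@@:1]1(C)c1ccco1`.

The step drawn here, read from left to right, is a hetero-Diels-Alder reaction of a diene with a thiocarbonyl compound. Two bonds form, C2-C1 and C4-S7, so a six-membered ring closes with S7 in it. The new bond C2-C1 joins the carbon with the acetoxy group to the carbon with the methyl group and the furan ring, while C4-S7 joins the methylene end to the sulfur. C1-S7 drops to a single bond, C2-C8 and C5-C4 each drop to a single bond, and C8-C5 rises to a double bond.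

At the saddle point the reacting atoms form a ring of six atoms, and the transition state is exo. This saddle point and the minima on both sides were optimised at B3LYP-D3(BJ)/def2-SVP, and each further level named below is a single point on those geometries. The discussion concerns this one saddle point and passes judgement on none of the levels. What does each further level do to the barrier, and in which direction? How high is the barrier at each level, and what reaction energy belongs to it?

Here the level is B3LYP-D3(BJ)/def2-SVP in the gas phase, energies are told in electronic energy and a barrier is measured from the separated molecules, save where something else is named. Take the two levels that differ in basis set alone. For the one, with B3LYP-D3(BJ)/def2-SVP as the reference, PBE0-D3(BJ)/def2-SVP//B3LYP-D3(BJ)/def2-SVP gives a barrier, counted from the separated molecules, that is 1.8 kcal/mol lower, in electronic energy in the gas phase. For the other, with B3LYP-D3(BJ)/def2-SVP as the reference, PBE0-D3(BJ)/def2-TZVP//B3LYP-D3(BJ)/def2-SVP gives a barrier, counted from the separated molecules, that is 1.8 kcal/mol higher, in electronic energy in the gas phase. Another functional comes next, and with B3LYP-D3(BJ)/def2-SVP as the reference, M06-2X/def2-TZVP//B3LYP-D3(BJ)/def2-SVP gives a barrier, counted from the separated molecules, that is 6.5 kcal/mol higher, in electronic energy in the gas phase. Keeping that basis set and changing the functional once again, with B3LYP-D3(BJ)/def2-SVP as the reference, ωB97M-V/def2-TZVP//B3LYP-D3(BJ)/def2-SVP gives a barrier, counted from the separated molecules, that is 7.5 kcal/mol higher, in electronic energy in the gas phase. The remaining shift belongs to a level with a basis set of its own: with B3LYP-D3(BJ)/def2-SVP as the reference, ωB97X-D/6-311+G(d,p)//B3LYP-D3(BJ)/def2-SVP gives a barrier, counted from the separated molecules, that is 8.0 kcal/mol higher, in electronic energy in the gas phase.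

How high, then, is the saddle point itself? The starting value from the calculation is a barrier of 4.0 kcal/mol at B3LYP-D3(BJ)/def2-SVP in the gas phase, in electronic energy, above the separated molecules. The pair differing in basis set comes out at a barrier of 2.2 kcal/mol at PBE0-D3(BJ)/def2-SVP//B3LYP-D3(BJ)/def2-SVP in the gas phase, in electronic energy, above the separated molecules and at a barrier of 5.8 kcal/mol at PBE0-D3(BJ)/def2-TZVP//B3LYP-D3(BJ)/def2-SVP in the gas phase, in electronic energy, above the separated molecules. Next stands a barrier of 10.5 kcal/mol at M06-2X/def2-TZVP//B3LYP-D3(BJ)/def2-SVP in the gas phase, in electronic energy, above the separated molecules. Then comes a barrier of 11.5 kcal/mol at ωB97M-V/def2-TZVP//B3LYP-D3(BJ)/def2-SVP in the gas phase, in electronic energy, above the separated molecules. The series closes with a barrier of 12.0 kcal/mol at ωB97X-D/6-311+G(d,p)//B3LYP-D3(BJ)/def2-SVP in the gas phase, in electronic energy, above the separated molecules.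

Now the reaction energies, from the two partners to the ring. The calculation yields a reaction energy of -29.0 kcal/mol at B3LYP-D3(BJ)/def2-SVP in the gas phase, in electronic energy, between the separate, relaxed molecules of the two sides. The pair differing in basis set has a reaction energy of -37.9 kcal/mol at PBE0-D3(BJ)/def2-SVP//B3LYP-D3(BJ)/def2-SVP in the gas phase, in electronic energy, between the separate, relaxed molecules of the two sides and a reaction energy of -33.2 kcal/mol at PBE0-D3(BJ)/def2-TZVP//B3LYP-D3(BJ)/def2-SVP in the gas phase, in electronic energy, between the separate, relaxed molecules of the two sides. Next stands a reaction energy of -31.1 kcal/mol at M06-2X/def2-TZVP//B3LYP-D3(BJ)/def2-SVP in the gas phase, in electronic energy, between the separate, relaxed molecules of the two sides. Then comes a reaction energy of -34.9 kcal/mol at ωB97M-V/def2-TZVP//B3LYP-D3(BJ)/def2-SVP in the gas phase, in electronic energy, between the separate, relaxed molecules of the two sides. The series closes with a reaction energy of -32.3 kcal/mol at ωB97X-D/6-311+G(d,p)//B3LYP-D3(BJ)/def2-SVP in the gas phase, in electronic energy, between the separate, relaxed molecules of the two sides.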